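`FC(F)[C:8]([CH+][CH:3]=[CH2:2])=[CH2:1]`

What sits on the reacting atoms? C1 and C2 in the open cation `[CH2:2]=[CH:3][CH+][C:8](=[CH2:1])C(F)F` are both methylene ends, C1 double-bonded to C8 and C2 double-bonded to C3. The difluoromethyl group sits on C8, right next to C1, and the carbon between C8 and C3 bears the formal positive charge. The new bond C2-C1 forms, while C2-C3 and C8-C1 each drop to a single bond and the bond from C8 to the formerly charged carbon rises to a double bond. The product `FC(F)C1=C[CH+]CC1` as drawn holds a five-membered ring.

What should such a closure cost? The forecaster reasoned that gaining a sigma bond for one unit of delocalization should favour the ring. It reasoned that the two ends would have to coil toward each other at a conformational cost. The forecaster argued that C8 would carry little positive charge in the open cation and much more in the ring cation. The withdrawing group should then cost little in the reactant and destabilize the product. The forecaster expected this to trim the energy released and to push the barrier upward.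

Any test of this needs a stated convention. Energies are given in electronic energy at ωB97M-V/def2-TZVP//B3LYP-D3(BJ)/def2-SVP in the gas phase, unless something else is named, and a barrier is counted from the reactant at its lowest located minimum.

How high is the saddle point? The calculation finds a 10.3 kcal/mol barrier in electronic energy above the reactant at its lowest located minimum at ωB97M-V/def2-TZVP//B3LYP-D3(BJ)/def2-SVP in the gas phase. The blind forecast of 22.0 kcal/mol for the barrier in electronic energy above the reactant at its lowest located minimum at ωB97M-V/def2-TZVP//B3LYP-D3(BJ)/def2-SVP in the gas phase came out 11.7 kcal/mol too high.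

And what does the closure release overall? The two sides differ by a reaction energy in electronic energy between the separate, relaxed molecules of the two sides at ωB97M-V/def2-TZVP//B3LYP-D3(BJ)/def2-SVP in the gas phase that comes to -22.1 kcal/mol. The blind forecast of -12.0 kcal/mol for the reaction energy in electronic energy between the separate, relaxed molecules of the two sides at ωB97M-V/def2-TZVP//B3LYP-D3(BJ)/def2-SVP in the gas phase came out 10.1 kcal/mol too high.

Is the bare electronic number the one to quote? The first correction brings a 9.7 kcal/mol barrier in electronic energy with zero-point energy above the reactant at its lowest located minimum at ωB97M-V/def2-TZVP//B3LYP-D3(BJ)/def2-SVP in the gas phase.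

The enthalpy of activation is the difference in heat content between the saddle point and the reactant, with vibrational and thermal energy counted in. Its computed value is a 9.1 kcal/mol barrier in enthalpy above the reactant at its lowest located minimum at ωB97M-V/def2-TZVP//B3LYP-D3(BJ)/def2-SVP in the gas phase. Seen on the geometry's own terms, going from electronic energy to enthalpy at B3LYP-D3(BJ)/def2-SVP in the gas phase lowers the barrier, counted from the reactant at its lowest located minimum, by 1.2 kcal/mol.

What does free energy say? The harmonic treatment yields a 10.2 kcal/mol barrier in free energy (harmonic, 1 atm) above the reactant at its lowest located minimum at ωB97M-V/def2-TZVP//B3LYP-D3(BJ)/def2-SVP in the gas phase. Moving the standard state, the calculation arrives at a 10.2 kcal/mol barrier in free energy (harmonic, 1 M) above the reactant at its lowest located minimum at ωB97M-V/def2-TZVP//B3LYP-D3(BJ)/def2-SVP in the gas phase.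

And the low modes? Their treatment gives a 10.4 kcal/mol barrier in free energy (low modes after Grimme, 1 atm) above the reactant at its lowest located minimum at ωB97M-V/def2-TZVP//B3LYP-D3(BJ)/def2-SVP in the gas phase. At the other standard state the figure is a 10.4 kcal/mol barrier in free energy (low modes after Grimme, 1 M) above the reactant at its lowest located minimum at ωB97M-V/def2-TZVP//B3LYP-D3(BJ)/def2-SVP in the gas phase.

One question remains: how much hangs on the method? Keeping the structures of the saddle point and of the minima on both sides as B3LYP-D3(BJ)/def2-SVP gave them, the barrier in electronic energy above the reactant at its lowest located minimum in the gas phase is 12.2 kcal/mol at B3LYP-D3(BJ)/def2-SVP, 12.0 kcal/mol at B3LYP-D3(BJ)/6-31G(d), 11.6 kcal/mol at M06-2X/def2-TZVP, 10.0 kcal/mol at PBE0-D3(BJ)/def2-SVP and 10.3 kcal/mol at ωB97M-V/def2-TZVP. Each change can be taken in turn. In electronic energy in the gas phase, the change from B3LYP-D3(BJ)/def2-SVP to B3LYP-D3(BJ)/6-31G(d)//B3LYP-D3(BJ)/def2-SVP moves the barrier, counted from the reactant at its lowest located minimum, by 0.2 kcal/mol, which counts as about the same. In electronic energy in the gas phase, the change from B3LYP-D3(BJ)/def2-SVP to M06-2X/def2-TZVP//B3LYP-D3(BJ)/def2-SVP moves the barrier, counted from the reactant at its lowest located minimum, by 0.6 kcal/mol, which counts as about the same. In electronic energy in the gas phase, the change from B3LYP-D3(BJ)/def2-SVP to PBE0-D3(BJ)/def2-SVP//B3LYP-D3(BJ)/def2-SVP lowers the barrier, counted from the reactant at its lowest located minimum, by 2.2 kcal/mol.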